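`CC(C)(C)/[CH:1]=[CH:8]\[CH2:5][B:6](C)C`

B6-C1 forms and B6-C5 breaks in this reaction: `CC(C)(C)/[CH:1]=[CH:8]\[CH2:5][B:6](C)C>>CC(C)(C)[C@H:1]([B:6](C)C)[CH:8]=[CH2:5]`.

As drawn, from left to right, this step is a 1,3-borotropic shift of an allylboron compound.

What is the reactant? It is one neutral open-chain molecule with no ring. A tert-butyl group stands on C1, and C1 bears one hydrogen. C1 is joined by a double bond to C8, which also bears one hydrogen. That double bond is drawn cis: the tert-butyl group and C5 lie on the same side of it. C5 is a methylene group, bonded to C8 and to B6.

What does the boron atom carry? B6 bears two methyl groups in addition to C5. It is bonded to three carbon atoms in all and has no formal charge.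

Which atoms take part in the change? There are four: B6, C5, C8 and C1. The three carbons form an unbranched unit with C8 in the middle. B6 stands on C5, at one end of this unit, and C1 is the other end.

What happens to each bond? B6-C5 breaks and B6-C1 forms. C5-C8 rises to a double bond. C8-C1 drops to a single bond. All four changes belong to the same step. One bond forms, one breaks, and two change their order.

What is new in the product, `[CH2:5]=[CH:8][C@@H:1]([B:6](C)C)C(C)(C)C`? The boron atom is now bonded to C1, and the double bond now joins C8 to a methylene end, C5. C1 now bears four different groups: the tert-butyl group, a hydrogen, B6 and C8. It is a stereocentre, drawn with one configuration.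

Counted from the reactant at its lowest located minimum; in this class one molecule passes through the saddle point; all at B3LYP-D3(BJ)/def2-SVP, geometries and harmonic frequencies too, as an ideal gas at 298.15 K and 1 atm.

A Gibbs free energy of activation adds to the electronic barrier the changes in zero-point energy, thermal enthalpy and, times minus the temperature, entropy.

This reaction's barrier: 19.3 kcal/mol in electronic energy, 23.7 kcal/mol in free energy; the correction is +4.4 kcal/mol.

One molecule keeps its translation and nearly all its rotation: the entropy term alone comes to +4.0 kcal/mol.

Over 131 counted reactions of the class: a median of +2.8 kcal/mol, +1.4 kcal/mol to +4.1 kcal/mol for four in five; here it lies over that range.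

A margin of 1.4 kcal/mol around the electronic barrier plus 2.8 kcal/mol took in at least four in five of these reactions: keep it for a further reaction.

19.3 kcal/mol plus 2.8 kcal/mol makes 22.1 kcal/mol; computed: 23.7 kcal/mol; the gap, 1.6 kcal/mol, lies outside the margin.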